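Notes to self, starting with what hangs on the reacting atoms in `Cl[C:4]#[N+:2][N-:6]c1ccccc1.FC(F)(F)[N:5]=[CH2:9]>>FC(F)(F)[N:5]1[C:4](Cl)=[N:2][N:6](c2ccccc2)[CH2:9]1`. In the molecule `Cl[C:4]#[N+:2][N-:6]c1ccccc1`, C4 carries a chlorine and N6 carries a phenyl ring. N2 stands between them and has those two atoms as its neighbours, with no group of its own. In the molecule `[CH2:9]=[N:5]C(F)(F)F`, N5 carries a trifluoromethyl group, and C9 is a methylene end with its two hydrogens.

As drawn, from left to right, this step is a 1,3-dipolar cycloaddition of a nitrile imine to an imine.

Now the account, atom by atom. The nitrile imine has a chain of three atoms at its core, C4, N2 and N6. C4-N2 is drawn as a triple bond and N2-N6 as a single bond, with a formal plus charge on N2 and a formal minus charge on N6. The phenyl ring is a six-membered ring of carbons, attached through one of them to N6. The imine has one double bond, N5-C9, and the carbon on N5 holds three fluorines.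

Two bonds form in this step. C4-N5 forms, joining the carbon that bears the chlorine to the imine nitrogen. N6-C9 forms, joining the nitrogen that bears the phenyl ring to the methylene end. The two ends of the chain thus meet the two ends of the imine. No bond breaks as drawn. C4-N2 drops to a double bond, and N5-C9 drops to a single bond. N2-N6 is drawn single on both sides of the arrow.

The product `FC(F)(F)[N:5]1[CH2:9][N:6](c2ccccc2)[N:2]=[C:4]1Cl` is a ring of five atoms, read round as N5, C4, N2, N6, C9. The chlorine stays on C4, which has N5 and N2 as ring neighbours. The phenyl ring stays on N6, and the trifluoromethyl group stays on N5. C9 is a methylene between N5 and N6. N2 is the one ring atom with no substituent, bonded to C4 and N6. The drawn product carries no formal charges.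

At the saddle point the reacting atoms form a ring of five atoms: C4, N5, C9, N6 and N2.

Energies are electronic, at B3LYP-D3(BJ)/def2-SVP in the gas phase, counted from the complex of the two partners; how far a bond has come means the share made of its change in Wiberg bond order between the path's two ends. 2.8 kcal/mol is the barrier, -57.5 kcal/mol the reaction energy. The saddle point has C4-N5 at 2.30 Å (bond order 0.19) and N6-C9 at 2.29 Å (bond order 0.23). 19%: so far, on the mean, the two forming bonds have come at the saddle point; over 39 steps of the class, computed alike, the median is 21%, and the middle eight tenths run from 19% to 24%: this step lies at the lower edge of that span, within a point of its end. These steps split at their median reaction energy, -52.4 kcal/mol: the more downhill half has its saddle points at a median of 20%, the other half at 22%: 2 points apart, the more downhill half the less far along, but step by step the tie is weak (a correlation of +0.39 between reaction energy and progress; under +0.50): in this class the two halves do not part clearly; this step is of the more downhill half. Three classes computed alike, in the order of their median reaction energies, each with that median and with the median of how far the bonds have come at its saddle points: this step's class, 39 steps: -52.4 kcal/mol, 21%; a Chapman rearrangement, 126 steps: -18.7 kcal/mol, 46%; an ester pyrolysis (syn elimination of an acid from a carboxylic or carbonic ester), 208 steps: +8.8 kcal/mol, 53%. Eight of ten or more of the steps of this step's class keep within 3 points of its median; allow for as much on a next step of the class.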